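The bonds to be made and broken carry their atom labels in the reaction `C[C@]12C[CH2:6][C@H:8](C1)[O:3]2>>C[C@]1(C[CH3:6])C[C-:8]=[O+:3]1`. A carbon-hydrogen bond forms, a carbon-carbon bond breaks, a carbon-hydrogen bond breaks and a carbon-oxygen single bond becomes a double bond: this pattern the step shares with the other members of its class, steps that start from one molecule, all from two public data sets, all recomputed at one level. In the steps of one class the same bonds change and the same ones share an atom; the members have at most 10 non-hydrogen atoms. Here C6-H8 has to be made, and C8-H8 and C8-C6 have to be broken. The reactant is a bicyclic ether with seven non-hydrogen atoms. Its two bridgehead carbons are C8, which bears H8, and an unlabelled quaternary carbon, which bears a methyl group. Three bridges join them: O3 alone, a single methylene group, and a two-carbon bridge whose methylene C6 is bonded to C8. The drawing holds a four-membered ring of O3, C8, the single methylene group and the quaternary carbon, and two five-membered rings that share the two-carbon bridge. In the step, C8-H8 breaks and C6-H8 forms, with H8 the atom common to both bonds. C8-C6 breaks as well, which opens the two-carbon bridge at C8, and C8-O3 rises to a double bond. The product has a single ring, the four-membered one, and its quaternary carbon now bears an ethyl group whose terminal carbon, C6, carries three hydrogens, H8 among them. C8, now bonded to O3 and the ring methylene group alone, bears a formal negative charge, and O3 bears a formal positive charge. Both barriers count from the minimum at the reactant end of the path, at B3LYP-D3(BJ)/def2-SVP in the gas phase, with geometries and harmonic frequencies of that level; in this class one molecule passes through the saddle point. A barrier with zero-point energy is the electronic barrier plus the change in the energy that vibrations retain at absolute zero. In electronic energy the barrier is 70.4 kcal/mol, with zero-point energy 65.9 kcal/mol: this step's correction comes to -4.5 kcal/mol. 199 of this class's steps give a median correction of -4.3 kcal/mol; their middle four fifths span -5.3 kcal/mol to -3.2 kcal/mol; the step told here lies inside that range. With only the electronic barrier of a further step in hand: take off 4.3 kcal/mol, keep 1.1 kcal/mol as margin; at least four of five counted steps lay inside. Checked on this step itself: 66.1 kcal/mol from the rule, 65.9 kcal/mol from the calculation, a distance of 0.2 kcal/mol, inside the margin.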